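`CC[C:5](C(=[OH+])/[CH:4]=[CH:3]/C)=[CH2:6]`

Let us begin with the drawing. The central carbon of the cation carries an oxygen that has one hydrogen and the formal positive charge. On one side of that carbon stands C5, which holds an ethyl group and is doubly bonded to the terminal methylene carbon C6. On the other side stands C4, doubly bonded to C3, and C3 holds a methyl group. Here is the whole step: `CC[C:5](C(=[OH+])/[CH:4]=[CH:3]/C)=[CH2:6]>>CC[C+:5]1C(O)=[CH:4][C@H:3](C)[CH2:6]1`. As drawn, from left to right, this step is a Nazarov cyclisation.

Reading across the arrow, C6-C3 forms. C6-C5 drops to a single bond, and C4-C3 drops to a single bond. The product as drawn holds a five-membered ring. Its formal positive charge now stands on C5, and the oxygen is a hydroxyl group on a carbon doubly bonded to C4.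

How high is the climb from the reactant to the saddle point? What happens to that number when we change the kind of energy, then the level, then the medium? And where does the step end?

Unless something else is named, an energy here is an electronic energy at ωB97M-V/def2-TZVP on geometries from B3LYP-D3(BJ)/def2-SVP in the gas phase, and a barrier is counted from the reactant at its lowest located minimum. The calculation gives a barrier in electronic energy above the reactant at its lowest located minimum at ωB97M-V/def2-TZVP//B3LYP-D3(BJ)/def2-SVP in the gas phase that comes to 15.8 kcal/mol.

Now we go through the kinds of energy, one after the other. Our next entry is a barrier in electronic energy with zero-point energy above the reactant at its lowest located minimum at ωB97M-V/def2-TZVP//B3LYP-D3(BJ)/def2-SVP in the gas phase that comes to 14.9 kcal/mol. Then we write down a barrier in enthalpy above the reactant at its lowest located minimum at ωB97M-V/def2-TZVP//B3LYP-D3(BJ)/def2-SVP in the gas phase that comes to 14.4 kcal/mol. We can place the same move at the level of the geometry too: going from electronic energy to enthalpy at B3LYP-D3(BJ)/def2-SVP in the gas phase lowers the barrier, counted from the reactant at its lowest located minimum, by 1.4 kcal/mol.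

The free energy of activation is the Gibbs energy of the saddle point minus that of the reactant, with vibrations, rotations and translations included. Our entry for it is a barrier in free energy (harmonic, 1 atm) above the reactant at its lowest located minimum at ωB97M-V/def2-TZVP//B3LYP-D3(BJ)/def2-SVP in the gas phase that comes to 15.8 kcal/mol. A different handling of the low modes brings us to a barrier in free energy (low modes after Grimme, 1 atm) above the reactant at its lowest located minimum at ωB97M-V/def2-TZVP//B3LYP-D3(BJ)/def2-SVP in the gas phase that comes to 15.6 kcal/mol. Changing the standard state, we arrive at a barrier in free energy (harmonic, 1 M) above the reactant at its lowest located minimum at ωB97M-V/def2-TZVP//B3LYP-D3(BJ)/def2-SVP in the gas phase that comes to 15.8 kcal/mol. With both choices made, we write a barrier in free energy (low modes after Grimme, 1 M) above the reactant at its lowest located minimum at ωB97M-V/def2-TZVP//B3LYP-D3(BJ)/def2-SVP in the gas phase that comes to 15.6 kcal/mol.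

Next we hold the geometries still and change the method. The barrier in electronic energy above the reactant at its lowest located minimum in the gas phase, always with the saddle point and the minima on both sides as optimised at B3LYP-D3(BJ)/def2-SVP, comes to 16.6 kcal/mol at B3LYP-D3(BJ)/def2-SVP, 14.1 kcal/mol at PBE0-D3(BJ)/def2-SVP, 16.5 kcal/mol at ωB97X-D/def2-SVP, 16.2 kcal/mol at ωB97X-D/def2-TZVP and 15.8 kcal/mol at ωB97M-V/def2-TZVP. We now set each one beside the level that produced the geometries. Taking them in turn, going from B3LYP-D3(BJ)/def2-SVP to PBE0-D3(BJ)/def2-SVP//B3LYP-D3(BJ)/def2-SVP, in electronic energy in the gas phase, lowers the barrier, counted from the reactant at its lowest located minimum, by 2.5 kcal/mol. Next, going from B3LYP-D3(BJ)/def2-SVP to ωB97X-D/def2-SVP//B3LYP-D3(BJ)/def2-SVP, in electronic energy in the gas phase, moves the barrier, counted from the reactant at its lowest located minimum, by 0.1 kcal/mol, which counts as about the same. And going from B3LYP-D3(BJ)/def2-SVP to ωB97X-D/def2-TZVP//B3LYP-D3(BJ)/def2-SVP, in electronic energy in the gas phase, moves the barrier, counted from the reactant at its lowest located minimum, by 0.4 kcal/mol, which counts as about the same.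

Last comes the medium, with two continuum treatments of each of two solvents. For the first solvent, going from the gas phase to a conductor-like polarizable continuum model of acetonitrile at B3LYP-D3(BJ)/def2-SVP, in electronic energy, lowers the barrier, counted from the reactant at its lowest located minimum, by 1.7 kcal/mol, and going from the gas phase to the SMD (solvation model based on density) continuum model of acetonitrile at B3LYP-D3(BJ)/def2-SVP, in electronic energy, lowers the barrier, counted from the reactant at its lowest located minimum, by 2.3 kcal/mol. For the second, going from the gas phase to a conductor-like polarizable continuum model of toluene at B3LYP-D3(BJ)/def2-SVP, in electronic energy, moves the barrier, counted from the reactant at its lowest located minimum, by 1.0 kcal/mol, which counts as about the same, and going from the gas phase to the SMD (solvation model based on density) continuum model of toluene at B3LYP-D3(BJ)/def2-SVP, in electronic energy, lowers the barrier, counted from the reactant at its lowest located minimum, by 1.4 kcal/mol.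

Where does the step lead? Our path has a -6.6 kcal/mol reaction energy in electronic energy between the minima at the two ends of the path at B3LYP-D3(BJ)/def2-SVP in the gas phase. The step has a -8.4 kcal/mol reaction energy in electronic energy between the minima at the two ends of the path at ωB97M-V/def2-TZVP//B3LYP-D3(BJ)/def2-SVP in the gas phase.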